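`CC(O)[CH:6]([OH:9])[C:4](O)=[O:1]`

A: On C6 sit a hydrogen, H6, and a hydroxyl group, O9-H9, and next to C6 stands the carboxyl carbon C4, which bears the carbonyl oxygen O1 and a second hydroxyl group. The other neighbour of C6 is a carbon with a methyl group and a hydroxyl group of its own.

B: And the step as drawn?

A: Here is the step: `CC(O)[CH:6]([OH:9])[C:4](O)=[O:1]>>CC(O)[C:6](=[O:9])[CH:4](O)[OH:1]`. C4-H6 and O1-H9 form; C6-H6 and O9-H9 break. C6-O9 rises to a double bond and C4-O1 drops to a single bond. At the transition state the reacting atoms form a ring of six atoms.

B: What would one expect from those structures alone?

A: The forecaster reasoned that passing H9 between two oxygens would be cheap. It thought the hydride shift from C6 to C4 would be the costly part, since C4-O1 would have to weaken and C6-O9 would have to form a new double bond. It pictured two stages through one transition state: H9 would slide toward O1, and only then would H6 cross from C6 to C4. The forecaster argued that O9-H9 would change before O1-H9.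

B: And the position of the transition state, and the climb to it?

A: The forecaster judged the product to be the less favourable side and expected a late transition state. It thought the barrier would have to pay for a hydride bridging two carbons while a proton would bridge two oxygens.

B: What do the energies and bond orders refer to?

A: Unless something else is named, an energy here is an electronic energy at B3LYP-D3(BJ)/def2-SVP in the gas phase, and a barrier is counted from the minimum at the reactant end of the path. The bond orders are of Wiberg's kind, in the IAO basis.

B: Then take O9-H9 and O1-H9. Where do they stand in the stretch of bond change?

A: At 24% of the stretch of the path in which the bonds change the electronic energy at B3LYP-D3(BJ)/def2-SVP in the gas phase is 41.4 kcal/mol above the minimum at the reactant end of the path, with C4-H6 at 1.88 Å (bond order 0.06), O1-H9 at 1.23 Å (0.42), C6-H6 at 1.15 Å (0.80), O9-H9 at 1.38 Å (0.44).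

B: Do O9-H9 and O1-H9 move in sequence?

A: The blind forecast that O9-H9 would change before O1-H9 along the path does not hold: along the path O9-H9 and O1-H9 change together.

B: How do they relate to the bonds of H6, on C6 and on C4?

A: Along the path O9-H9 changes before C6-H6. Along the path O1-H9 changes before C4-H6.

B: How many stages does the path have?

A: The blind forecast that the path would run in two stages does not hold: the path runs in one stage.

B: Where does the transition state lie?

A: The transition state comes at 56% of the stretch of the path in which the bonds change. The blind forecast that the transition state would be late holds: judged by how far the bond changes have come at the transition state, 64% on average (under 40% early, over 60% late), the transition state is late; the per cent of the stretch says where it lies on the way, which is another measure.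

B: How high does it stand?

A: The calculation gives a barrier of 57.8 kcal/mol in electronic energy above the minimum at the reactant end of the path at ωB97M-V/def2-TZVP//B3LYP-D3(BJ)/def2-SVP in the gas phase. The path itself carries a barrier of 56.4 kcal/mol in electronic energy above the minimum at the reactant end of the path at B3LYP-D3(BJ)/def2-SVP in the gas phase. The blind forecast of 55.0 kcal/mol for the barrier in electronic energy above the minimum at the reactant end of the path at B3LYP-D3(BJ)/def2-SVP in the gas phase was 1.4 kcal/mol too low, which counts as a hit.

B: Now H6, between C6 and C4. Where do C4-H6 and C6-H6 stand toward the close of the stretch?

A: At 94% of the stretch of the path in which the bonds change the electronic energy at B3LYP-D3(BJ)/def2-SVP in the gas phase is 32.6 kcal/mol above the minimum at the reactant end of the path, with C4-H6 at 1.16 Å (bond order 0.80), O1-H9 at 0.98 Å (0.78), C6-H6 at 1.81 Å (0.06), O9-H9 at 1.89 Å (0.07). The point at 94% of that stretch is not the path's end: its energy stands 14.7 kcal/mol above the minimum at the product end of the path. The step comes with a 17.9 kcal/mol reaction energy in electronic energy between the minima at the two ends of the path at B3LYP-D3(BJ)/def2-SVP in the gas phase.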